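`C/[CH:3]=[CH:8]/[CH2:7][O:5][c:2]1cc[c:4](C(F)F)[cH:11][cH:9]1>>C[C@H:3]([CH:8]=[CH2:7])[C@@H:9]1[C:2](=[O:5])C=C[C:4](C(F)F)=[CH:11]1`

`C/[CH:3]=[CH:8]/[CH2:7][O:5][c:2]1cc[c:4]([N+](=O)[O-])[cH:11][cH:9]1>>C[C@H:3]([CH:8]=[CH2:7])[C@@H:9]1[C:2](=[O:5])C=C[C:4]([N+](=O)[O-])=[CH:11]1`

The pair shown is made of two reactions of a single class: from left to right as drawn, a Claisen-type [3,3]-sigmatropic rearrangement of an allyl vinyl or allyl aryl ether, sulfide or amine each time.

The difluoromethyl member and the nitro member share one frame. On the left-hand side of each stands a single molecule: a benzene ring whose C2 carries O5, with O5 bonded to C7 of a chain that runs C7, C8, C3, has its double bond between C8 and C3, and ends in a methyl group on C3. On the right-hand side of each stands a single molecule again: a ring ketone with a side chain on C9, where C3 bears the methyl group and a vinyl group made of C8 and C7. The new bond is C9-C3; the bond lost is O5-C7. C2-O5 rises to a double bond, the ketone, and C7-C8 rises to a double bond, in the vinyl group. C8-C3 drops to a single bond, as do C9-C2 and C9-C11, while C11-C4 rises to a double bond. The one group changed is the substituent on C4: difluoromethyl in the difluoromethyl member, nitro in the nitro member. On the left-hand side C4 stands opposite C2 across the ring, with C11 between it and C9. On the right-hand side the group sits on C4 of the C11-C4 double bond, an atom whose bond changes, and C11 again separates it from C9.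

Which member has the lower, that is the more negative, reaction energy is said only for differences above 1.0 kcal/mol; neither kind of energy has structures of its own: structures and harmonic frequencies are those of B3LYP-D3(BJ)/def2-SVP; a reaction energy is, for both members, the difference between the reactant and the product, each at its lowest located minimum, left-hand side subtracted from right-hand side; neither the level nor the medium changes: each number is a reaction energy at B3LYP-D3(BJ)/def2-SVP in the gas phase; the zero-point-corrected energy of a molecule is its electronic energy together with what its harmonic vibrations hold at absolute zero.

The reaction energies in electronic energy are 13.8 kcal/mol (the difluoromethyl member) and 16.3 kcal/mol (the nitro member): the difluoromethyl member is lower in reaction energy by 2.5 kcal/mol.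

For the reaction energy in the zero-point-corrected energy the calculation returns 13.0 kcal/mol for the difluoromethyl member and 15.4 kcal/mol for the nitro member: a difference of 2.4 kcal/mol, and the difluoromethyl member lies lower.

The difference, the nitro member's reaction energy less the difluoromethyl member's, is itself a reaction energy: that of a formal exchange, the nitro member's reaction run forwards and the difluoromethyl member's run backwards.

On going from electronic energy to the zero-point-corrected energy the reaction energy of the difluoromethyl member shifts by -0.8 kcal/mol, the one of the nitro member by -0.9 kcal/mol; the difference was +2.5 kcal/mol and becomes +2.4 kcal/mol: a change of 0.1 kcal/mol.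

Within the class (1,477 counted pairs from 1,515 reactions), one reaction energy shifts by 0.4 kcal/mol and a pair's difference by 0.2 kcal/mol (median sizes); in eight pairs out of ten the difference changes by 0.4 kcal/mol at most; a lower member is named in electronic energy in 1,083 pairs; in the zero-point-corrected energy that member stays lower in 1,047, gives way in none, and the call is too close in 36; this pair is part of that count.

Given a further pair from this class, the difference in electronic energy is kept as the estimate in the zero-point-corrected energy, with 0.4 kcal/mol either way covering eight cases out of ten; of the 1,083 ranked pairs the ranking survives in 1,047; the 0.2 kcal/mol of a difference compares with 0.4 kcal/mol for a reaction energy on its own: at least double; the accuracy of the harmonic treatment is not what these counts test.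

In this pair the difference changes by 0.1 kcal/mol, within the rule's 0.4 kcal/mol; and the difluoromethyl member keeps the lower reaction energy from electronic energy to the zero-point-corrected energy.

How often such an estimate holds was counted on some computed cases of the class; for further cases it may hold less often.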